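I read the drawing before anything else. The reaction as drawn is `[CH:4]#[N+:7][S-:1].CC[C:9](C=O)=[CH2:8]>>CC[C@@:9]1(C=O)[CH:4]=[N:7][S:1][CH2:8]1`. In this partner, `[CH:4]#[N+:7][S-:1]`, C4 carries a hydrogen and is joined to N7, which is joined to S1. The other partner is `CC[C:9](C=O)=[CH2:8]`. C9 carries the ethyl group and the aldehyde group. C8 is the methylene end. I pair the ends. C4-C9 forms and S1-C8 forms. C9-C8 drops to a single bond, and C4-N7 goes from triple to double as drawn. The product `CC[C@@]1(C=O)C=NSC1` holds a five-membered ring.

Now the one change. The second member has `FC(F)[C:4]#[N+:7][S-:1]` in this role, with a difluoromethyl group on C4 in place of the hydrogen. Its product is `CC[C@@:9]1(C=O)[CH2:8][S:1][N:7]=[C:4]1C(F)F`. That group sits directly on an atom that takes a new bond, right at C4-C9.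

What would one expect from these structures alone? The forecaster reasoned that the aldehyde group would make the alkene the electron-poor partner. It thought the reaction would lean on donation from the filled orbital of the dipole into the empty orbital of the alkene. A difluoromethyl group on C4 should pull electron density away and weaken that donation. The forecaster argued that this group would also press against the ethyl and aldehyde groups at C9, and that the transition state would have to twist to escape it. It expected the hydrogen member to have the lower barrier, and it guessed a definite gap between the two members.

Barriers are counted from the separated molecules; unless something else is named they are given in electronic energy, in the gas phase, at ωB97M-V/def2-TZVP//B3LYP-D3(BJ)/def2-SVP. The blind forecast that the hydrogen member would have the lower barrier does not hold: the barrier in electronic energy above the separated molecules at ωB97M-V/def2-TZVP//B3LYP-D3(BJ)/def2-SVP in the gas phase for the difluoromethyl member, 3.3 kcal/mol, is lower than that for the hydrogen member, 5.9 kcal/mol. Member to member, the barrier in electronic energy above the separated molecules at ωB97M-V/def2-TZVP//B3LYP-D3(BJ)/def2-SVP in the gas phase of the difluoromethyl member lies 2.6 kcal/mol below that of the hydrogen member. Now the size of the gap. The blind forecast of 2.5 kcal/mol for the gap by which the hydrogen member would lie below the other, both barriers taken in electronic energy above the separated molecules at ωB97M-V/def2-TZVP//B3LYP-D3(BJ)/def2-SVP in the gas phase, came out 5.1 kcal/mol too large.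

I turn to the transition state of each member. Bond orders are Wiberg bond orders in the IAO basis and charges are IAO charges, at B3LYP-D3(BJ)/def2-SVP. The transition state is early in both members. I set down the shared frame next: the two members are about the same in the mean share of their change in bond order that the two forming bonds have made, the charge on C9, the charge on C8 and the synchronicity, all at the transition state.

I go to C4, where the group sits. The charge on C4 at the transition state of the hydrogen member, -0.03 e, is more negative than that at the transition state of the difluoromethyl member, 0.07 e. Now the other end of the partner, S1, which takes the bond to C8. The charge on S1 at the transition state of the difluoromethyl member, 0.12 e, is more positive than that at the transition state of the hydrogen member, 0.07 e.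

Does the charge on S1 go along with the barrier here?

In this pair the lower barrier in electronic energy above the separated molecules at ωB97M-V/def2-TZVP//B3LYP-D3(BJ)/def2-SVP in the gas phase goes with the more positive charge on S1 at the transition state.

Now the end of the step. The reaction energy in electronic energy between the separate, relaxed molecules of the two sides at ωB97M-V/def2-TZVP//B3LYP-D3(BJ)/def2-SVP in the gas phase for the hydrogen member, -47.9 kcal/mol, is higher than that for the difluoromethyl member, -55.7 kcal/mol.

Last, I look at the geometry's own level. The barrier in electronic energy above the separated molecules at B3LYP-D3(BJ)/def2-SVP in the gas phase for the difluoromethyl member, -1.7 kcal/mol, is lower than that for the hydrogen member, 2.0 kcal/mol.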